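Take the drawing, `CC(=O)O/[C:3]([CH3:7])=[CH:2]/[CH:4]=[O:5]>>CC(=O)O[C:3](=[CH2:7])/[CH:2]=[CH:4]\[OH:5]`, and read off what sits on the reacting atoms. As drawn, from left to right, this step is a [1,5] sigmatropic shift of hydrogen from a methyl group, cis to the carbonyl group, to the oxygen of an enone or enal, giving a dienol. Which atom carries the methyl group C7? That is C3, which also bears the acetoxy group through its ester oxygen and stands double-bonded to C2. C2 carries one hydrogen and is joined to C4, the aldehyde carbon, which carries one hydrogen and the double bond to O5. Which hydrogen is involved? It is H7 on C7. The C7-H7 bond breaks and the H7-O5 bond forms. What is new in the product? C7-C3 rises to a double bond, and C7 is now a methylene end. C2-C4 rises to a double bond. C3-C2 drops to a single bond, C4-O5 drops to a single bond, and O5 now bears the former H7 as a hydroxyl group. The two barriers told here count from the reactant at its lowest located minimum; in this class one molecule passes through the saddle point; all at B3LYP-D3(BJ)/def2-SVP in the gas phase, the geometries and harmonic frequencies too. The zero-point energy is the vibrational energy left at absolute zero; the saddle point's share less the starting point's is added to the electronic barrier. -2.5 kcal/mol: that is the correction of this step, whose barrier is 27.2 kcal/mol in electronic energy and 24.7 kcal/mol with zero-point energy. -2.6 kcal/mol is the median correction over 225 of the class's steps, and -2.8 kcal/mol to -2.5 kcal/mol holds four in five of them; the step told here lies at the upper end of that range. Taking 2.6 kcal/mol off the electronic barrier of each of these steps gave the one with zero-point energy to within 0.2 kcal/mol in at least four cases in five: the margin to keep. Applied here the rule yields 24.6 kcal/mol, the calculation 24.7 kcal/mol; that leaves 0.1 kcal/mol, which is inside the margin.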